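Which atoms make up the ring in which the bonds change? Start from the reaction as drawn: `CC(=O)[C:5]([CH:3]=[CH2:6])=[CH2:7].N#Cc1cccc([CH:2]=[O:1])c1>>CC(=O)[C:5]1=[CH:3][CH2:6][O:1][C@@H:2](c2cccc(C#N)c2)[CH2:7]1`. At the saddle point the reacting atoms form a ring of six atoms, C7, C5, C3, C6, O1 and C2, with the exo shape. As drawn, from left to right, this step is a hetero-Diels-Alder reaction of a diene with a heterodienophile.

A sceptic first asks what has to change between the two sides. Two bonds form, C7-C2 and C6-O1. C5-C3 rises to a double bond. C7-C5, C3-C6 and C2-O1 each drop to a single bond.

The next thing to know is where the structures come from. The saddle point and the minima on both sides were optimised at B3LYP-D3(BJ)/def2-SVP, and every other level in this text is a single point on those geometries. A barrier is always a barrier at some level. Two questions are therefore open: how high is it on these structures, and how far does the number differ from one level to another?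

Energies are given in electronic energy at B3LYP-D3(BJ)/def2-SVP in the gas phase and a barrier is counted from the separated molecules, unless something else is named. The calculation has a barrier that comes to 17.4 kcal/mol above the separated molecules, in electronic energy at B3LYP-D3(BJ)/def2-SVP in the gas phase. The step as a whole comes with a -29.1 kcal/mol reaction energy between the separate, relaxed molecules of the two sides, in electronic energy at B3LYP-D3(BJ)/def2-SVP in the gas phase.

What does another basis set give with the same functional? That single point brings a barrier that comes to 16.6 kcal/mol above the separated molecules, in electronic energy at B3LYP-D3(BJ)/6-31G(d)//B3LYP-D3(BJ)/def2-SVP in the gas phase. For the two sides it has a -28.7 kcal/mol reaction energy between the separate, relaxed molecules of the two sides, in electronic energy at B3LYP-D3(BJ)/6-31G(d)//B3LYP-D3(BJ)/def2-SVP in the gas phase. With B3LYP-D3(BJ)/def2-SVP as the reference, B3LYP-D3(BJ)/6-31G(d)//B3LYP-D3(BJ)/def2-SVP moves the barrier, counted from the separated molecules, by no more than 0.8 kcal/mol, in electronic energy in the gas phase: the two values count as about the same.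

What does a second functional give in that same basis set, on the same structures? Here the saddle point comes with a barrier that comes to 19.8 kcal/mol above the separated molecules, in electronic energy at M06-2X/6-31G(d)//B3LYP-D3(BJ)/def2-SVP in the gas phase. The whole step carries a -35.2 kcal/mol reaction energy between the separate, relaxed molecules of the two sides, in electronic energy at M06-2X/6-31G(d)//B3LYP-D3(BJ)/def2-SVP in the gas phase. With B3LYP-D3(BJ)/def2-SVP as the reference, M06-2X/6-31G(d)//B3LYP-D3(BJ)/def2-SVP gives a barrier, counted from the separated molecules, that is 2.4 kcal/mol higher, in electronic energy in the gas phase.

A third functional remains, and it has to be asked in two basis sets. What does it give in the basis set of the geometry's own level? This single point yields a barrier that comes to 21.2 kcal/mol above the separated molecules, in electronic energy at ωB97X-D/def2-SVP//B3LYP-D3(BJ)/def2-SVP in the gas phase. Across the step it has a -35.3 kcal/mol reaction energy between the separate, relaxed molecules of the two sides, in electronic energy at ωB97X-D/def2-SVP//B3LYP-D3(BJ)/def2-SVP in the gas phase. With B3LYP-D3(BJ)/def2-SVP as the reference, ωB97X-D/def2-SVP//B3LYP-D3(BJ)/def2-SVP gives a barrier, counted from the separated molecules, that is 3.8 kcal/mol higher, in electronic energy in the gas phase.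

And in the further basis set, with that third functional? The last single point brings a barrier that comes to 23.8 kcal/mol above the separated molecules, in electronic energy at ωB97X-D/def2-TZVP//B3LYP-D3(BJ)/def2-SVP in the gas phase. Across the step stands a -29.9 kcal/mol reaction energy between the separate, relaxed molecules of the two sides, in electronic energy at ωB97X-D/def2-TZVP//B3LYP-D3(BJ)/def2-SVP in the gas phase. With B3LYP-D3(BJ)/def2-SVP as the reference, ωB97X-D/def2-TZVP//B3LYP-D3(BJ)/def2-SVP gives a barrier, counted from the separated molecules, that is 6.4 kcal/mol higher, in electronic energy in the gas phase.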